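Begin with the frontier orbitals of the two molecules, where partner A is `C[c:4]1nc[cH:8][n:5][n:1]1`, which bears N1, C4, N5 and C8, and partner B is `[CH:9]#[C:3]C(C)(C)C`, which bears C3 and C9. Partner A has the HOMO of partner A at -6.4 eV at B3LYP-D3(BJ)/def2-SVP and the LUMO of partner A at -2.1 eV at B3LYP-D3(BJ)/def2-SVP. Partner B has the HOMO of partner B at -7.3 eV at B3LYP-D3(BJ)/def2-SVP and the LUMO of partner B at 1.3 eV at B3LYP-D3(BJ)/def2-SVP. Which filled orbital faces which empty one across the smaller gap? The gap from the HOMO of partner A to the LUMO of partner B at B3LYP-D3(BJ)/def2-SVP, 7.7 eV, is larger than the gap from the HOMO of partner B to the LUMO of partner A at B3LYP-D3(BJ)/def2-SVP, 5.2 eV.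

Now the step itself, as drawn: `C[c:4]1nc[cH:8][n:5][n:1]1.CC(C)(C)[C:3]#[CH:9]>>CC(C)(C)[c:3]1[cH:8]cn[c:4](C)[cH:9]1.[N:5]#[N:1]`. The step drawn here, read from left to right, is a Diels-Alder reaction of a triazine or pyridazine with an alkyne in which dinitrogen leaves in the same kinetic step. From the saddle point the path followed at this level leads down to the aromatic ring and dinitrogen and passes the bicyclic adduct's geometry without stopping at a minimum.

Read the drawing from left to right. The ring of partner A has six atoms, and N1 and N5 are bonded to each other. C4 carries the methyl group and is bonded to N1; C8 carries a hydrogen and is bonded to N5. On partner B, C3 carries the tert-butyl group and C9 is the terminal carbon with its hydrogen. C4-C9 and C8-C3 form, C4-N1 and N5-C8 break, and N1 and N5 leave as dinitrogen. Each new bond joins a carbon with a substituent to a carbon with a hydrogen.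

The open questions are plain. How long are these four bonds at the saddle point? How far has each one come? Do the pairs move in step? Which partner gives up electrons on the way?

The optimised structure has lengths of 2.14 Å for C4-C9 and 2.24 Å for C8-C3 and 1.39 Å for C4-N1 and 1.38 Å for N5-C8 at the transition state. To judge how far each has come, note that the bond orders are of Wiberg's kind, in the IAO basis and the charges are IAO charges, at B3LYP-D3(BJ)/def2-SVP. C4-C9 has made 26% of its change in bond order at the transition state, and C8-C3 has made 23% of its change in bond order. C4-N1 has made 16% of its change in bond order, and N5-C8 has made 15% of its change in bond order. On the charge side, partner B has given up 0.07 e of charge at the transition state, and partner A has taken up 0.07 e of charge at the transition state.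

Where between reactant and product does the saddle point lie? On average the four forming and breaking bonds stand at 20% of their change in bond order at the transition state, with a synchronicity of 0.85 at the transition state. This is an early transition state.

And the sequence along the path? Along the path C4-C9 and C8-C3 change together, and along the path C4-N1 and N5-C8 change together. Along the path C4-C9 changes before C4-N1. The path runs in two stages through a single transition state, with no minimum between them.

How high is the climb? For the energies, what follows is electronic energy at ωB97X-D/def2-TZVP on geometries from B3LYP-D3(BJ)/def2-SVP in the gas phase, with each barrier counted from the separated molecules, wherever nothing else is named. The step needs a 26.7 kcal/mol barrier at ωB97X-D/def2-TZVP//B3LYP-D3(BJ)/def2-SVP in the gas phase, in electronic energy, above the separated molecules.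

What does it cost to bend each partner into shape? The 21.4 kcal/mol of electronic energy to distort partner A, the 14.7 kcal/mol of electronic energy to distort partner B and the electronic interaction energy of -15.6 kcal/mol between them add up to the barrier of 20.5 kcal/mol in electronic energy above the separated molecules at B3LYP-D3(BJ)/def2-SVP in the gas phase.

And where does the step end? The calculation closes it with a reaction energy of -97.3 kcal/mol at ωB97X-D/def2-TZVP//B3LYP-D3(BJ)/def2-SVP in the gas phase, in electronic energy, between the separate, relaxed molecules of the two sides.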